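`Fc1ccc([C:5]2=[C:1](F)[C:8](=[O:9])[C:6](=[O:10])[O:7]2)cc1>>[O+:10]#[C-:6].Fc1ccc([C:5](=[O:7])[C:1](F)=[C:8]=[O:9])cc1`

`F[C:5]1=[C:1](F)[C:8](=[O:9])[C:6](=[O:10])[O:7]1>>[O+:10]#[C-:6].F[C:5](=[O:7])[C:1](F)=[C:8]=[O:9]`

Read from left to right, both reactions drawn here are of one class: each is a loss of carbon monoxide from a furan-2,3-dione to an alpha-oxoketene.

What stays the same in both reactions is the ring and the way it comes apart. In the 4-fluorophenyl member and the fluoro member alike, the starting molecule is a five-membered ring of four carbons and one oxygen. Going round from the ring oxygen O7, we meet C6, the carbonyl carbon of a cyclic ester, with its oxygen O10. C6 is bonded to C8, a ketone carbon with its oxygen O9; C8 is bonded to C1, which carries a fluorine, and C1 is bonded to C5, which closes the ring back to O7. C1 and C5 share the ring's carbon-carbon double bond.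

Two bonds break in the same step: O7-C6 and C6-C8. No new bond forms between separate atoms. C6 leaves the ring with O10 as carbon monoxide. In the open chain that stays, C1-C5 drops to a single bond, while O7-C5 and C8-C1 each rise to a double bond; in the carbon monoxide, C6-O10 rises to a triple bond.

The one group that differs stands on C5: a 4-fluorophenyl ring in the 4-fluorophenyl member, a fluorine atom in the fluoro member. C5 is bonded to O7, one end of the breaking O7-C6 bond, and no bond to C5 breaks. Each reaction gives carbon monoxide and a fluorinated ketene, with C8 as its central carbon. C5 is now a carbonyl carbon on C1: an aryl ketone in the 4-fluorophenyl member, an acid fluoride in the fluoro member.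

Two barriers that lie 1.0 kcal/mol or less apart count as too close to call; the energies at both levels rest on the geometries optimised at B3LYP-D3(BJ)/def2-SVP; for either member a barrier is the height above the reactant at its lowest located minimum; the barriers are given in electronic energy, in the gas phase.

For the 4-fluorophenyl member the barrier at B3LYP-D3(BJ)/def2-SVP is 35.9 kcal/mol, for the fluoro member it is 17.2 kcal/mol: the fluoro member has the lower barrier, by 18.7 kcal/mol.

The 4-fluorophenyl member's barrier stands at 32.1 kcal/mol and the fluoro member's at 13.0 kcal/mol at B3LYP-D3(BJ)/def2-TZVP, a gap of 19.1 kcal/mol with the fluoro member as the lower.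

From B3LYP-D3(BJ)/def2-SVP to B3LYP-D3(BJ)/def2-TZVP the 4-fluorophenyl member's barrier moves by -3.8 kcal/mol and the fluoro member's by -4.2 kcal/mol; the fluoro member's barrier less the 4-fluorophenyl member's makes a gap of -18.7 kcal/mol before the change and of -19.1 kcal/mol after, a move of 0.4 kcal/mol.

Among 391 counted pairs that 284 reactions of the class form, a single barrier moves by a median of 3.5 kcal/mol, the gap of a pair by a median of 0.2 kcal/mol, signs left aside; eight of ten gaps stay within 0.7 kcal/mol; the order that is called at B3LYP-D3(BJ)/def2-SVP, in 226 pairs, stands at B3LYP-D3(BJ)/def2-TZVP in 209, is turned round in none and is too close to call in 17; this pair is among those counted.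

Turning to a further pair of the class, what the gap is at B3LYP-D3(BJ)/def2-SVP serves as the estimate at B3LYP-D3(BJ)/def2-TZVP, and eight of ten stay within 0.7 kcal/mol of that; against a gap's 0.2 kcal/mol, a barrier's own median move is 3.5 kcal/mol: twice as much or more; these numbers leave aside how near either level comes to the truth.

Worked on this pair: a move of 0.4 kcal/mol, within the allowance of 0.7 kcal/mol; the order of the two holds, with the fluoro member the lower at B3LYP-D3(BJ)/def2-SVP as at B3LYP-D3(BJ)/def2-TZVP.

How often such an estimate holds was counted on some computed cases of the class; for further cases it may hold less often.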